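Notes to self, starting at the reactant end, where the two molecules are still separate species. One is `CC(=O)[N-:4][N+:7](C)=[CH2:6]`: a methylene carbon C6 double-bonded to N7, which carries a methyl group and a formal positive charge, and next to it N4 with a formal negative charge and an acetyl group. The other is `C/[CH:9]=[CH:8]/[N+](=O)[O-]`: an alkene C8-C9 with the nitro group on C8 and a methyl group on C9. The product is `CC(=O)[N:4]1[N:7](C)[CH2:6][C@@H:8]([N+](=O)[O-])[C@@H:9]1C`, a five-membered ring.

Reading the ring off the drawing: N4, N7 and C6 come from one molecule, C8 and C9 from the alkene. Two bonds form, namely C6-C8 and N4-C9. C6-N7 drops to a single bond, and C8-C9 drops to a single bond as well. The nitro-bearing carbon ends up next to the ring methylene, the methyl-bearing carbon next to the acylated nitrogen. The transition state has the endo shape.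

Questions to carry along the path. How many stages does the path have? Where on it does the transition state lie? How high is the barrier? How far along is each new bond when it reaches the midpoint of its change?

Conventions, so I do not trip over them later: by bond order is meant the Wiberg bond order in the IAO basis, by charge the IAO charge. For energies, unless something else is named, an energy here is an electronic energy at B3LYP-D3(BJ)/def2-SVP in the gas phase, and a barrier is counted from the complex of the two partners.

On the number of stages, the path runs in one stage.

Now walk the path. The things to look at on the way up to the top are the two gaps, C6 to C8 and N4 to C9, and what the energy is there. In the calculation, 25% into the stretch of the path in which the bonds change, the electronic energy at B3LYP-D3(BJ)/def2-SVP in the gas phase stands at 4.2 kcal/mol above the complex of the two partners; C6-C8 is 2.60 Å long (bond order 0.11), N4-C9 is 2.31 Å long (0.20).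

Next question: where is the top? Along this path the transition state lies at 46% of the stretch of the path in which the bonds change, and judged by how far the bond changes have come, the transition state is early. The height at that spot comes out as a barrier of 5.9 kcal/mol in electronic energy above the complex of the two partners at B3LYP-D3(BJ)/def2-SVP in the gas phase. A single-point energy on the same geometry yields a barrier of 8.9 kcal/mol in electronic energy above the complex of the two partners at ωB97M-V/def2-TZVP//B3LYP-D3(BJ)/def2-SVP in the gas phase.

Then the midpoints of the two new bonds, each given separately. For the carbon-carbon bond, C6-C8 reaches half of its change at 63% of the stretch of the path in which the bonds change. For the nitrogen-carbon bond, N4-C9 reaches half of its change at 56% of that stretch.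

Past both of those marks, look again at the same two distances and their bond orders, and check on which side of the complex the energy now stands. On the product side of the top, 73% into the stretch of the path in which the bonds change, the electronic energy at B3LYP-D3(BJ)/def2-SVP in the gas phase stands at 3.7 kcal/mol below the complex of the two partners; C6-C8 is 1.95 Å long (bond order 0.65), N4-C9 is 1.82 Å long (0.71).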